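The forecaster could see the structures, the bonds that change, the level and the medium; it could see no number of the calculation. The reaction as drawn is `C1CCC(N1CC#CC[N:2]1C[C@@H](O)CC1)=O.c1c([CH2:8][Br:5])ccc(F)c1>>O=C1CCCN1CC#CC[N@+:2]1([CH2:8]c2ccc(F)cc2)CC[C@H](O)C1.[Br-:5]`. The change drawn is a halide displacement at carbon by a tertiary amine. In the substrate, N2 belongs to a five-membered ring that carries a hydroxyl group. Its third substituent is a chain with a carbon-carbon triple bond, and that chain carries a ring amide. In the fluorobenzyl bromide, C8 is a methylene carbon bonded to a fluorinated benzene ring and to Br5. N2-C8 forms and C8-Br5 breaks, so two neutral reactants give a cation with its formal charge on N2, and a bromide anion.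

The forecaster reasoned that charge would separate between the two neutral partners. It expected that separation to weigh on the barrier. It reasoned that the open benzylic carbon and the weak carbon-bromine bond would lower the barrier. It thought the tied-back substituents of N2 would make it a fairly nucleophilic amine. The propargylic arm should withdraw a little electron density from N2. The para fluorine should have little net effect. It expected the hydroxyl group and the polar amide to ease the growing dipole, but it thought part of that help would be present in the reactants too. It judged that these effects would bring no dramatic drop in the barrier. It pictured a late transition state, and it expected N2-C8 to be advanced because of that. Benzylic looseness should keep N2-C8 from being any shorter. It expected C8-Br5 to be stretched clearly beyond its normal length, with substantial cleavage of that bond.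

OrbMol v2 (a neural network potential) supplied both energies and geometries. The measure is gas-phase electronic energy, from the complex of both partners, except where stated. For this step the calculation arrives at a barrier of 20.2 kcal/mol. The blind forecast of 17.0 kcal/mol for the barrier was 3.2 kcal/mol too low. The barrier rests on a single starting conformer.

Now the geometry. The reactants have C8-Br5 at 1.97 Å at the path's start. The product has an N2-C8 distance of 1.53 Å in the path's last minimum. Charges and Wiberg bond orders were computed with GFN2-xTB. The optimised transition state shows a bond order of 0.29 for N2-C8 at the saddle point, alongside N2-C8 at 2.08 Å at the saddle point. The forecast of 2.05 Å for N2-C8 proved 0.03 Å too short. For the bond to bromide, the same structure has a bond order of 0.49 for C8-Br5, alongside C8-Br5 at 2.55 Å at the saddle point. The forecast of 2.50 Å for C8-Br5 was 0.05 Å too short. The potential stands in for ωB97M-V/def2-TZVPD.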